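The first thought on seeing `O=[C:5]1[C@@H:4]2C[C@@H](Cl)[C@@H:7]([CH:6]=[CH:9]2)[O:1]1>>O=[C:5]=[O:1].Cl[C@@H]1C[CH:4]=[CH:9][CH:6]=[CH:7]1` goes to the two-atom bridge of the bicycle, the carbonyl carbon and the ring oxygen. As drawn, from left to right, this step is a retro-Diels-Alder loss of carbon dioxide from the bicyclic adduct of a 2-pyrone and an alkene. C4-C5 and C7-O1 tie that bridge to the bridgehead carbons C4 and C7, and these two bonds break. The bridge leaves as `O=[C:5]=[O:1]`, and the six carbons of the ring stay behind as `Cl[C@H]1[CH:7]=[CH:6][CH:9]=[CH:4]C1`, with the chlorine still on its carbon. In the drawing, C9-C6 drops to a single bond, while C4-C9, C6-C7 and O1-C5 each rise to a double bond.

What should the two breaking bonds look like at the transition state? The forecaster reasoned that C7-O1 would be the weaker and more polarizable of the two. It reasoned that the lone pair on O1 could already build up the new double bond to C5. The forecaster expected allylic C7 to spread its developing radical or cationic character into the neighbouring alkene. The forecaster concluded that the carbon-oxygen bond would be clearly the longer of the two at the transition state.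

How high should the barrier be? The forecaster thought that the strong ester bonds would hold the barrier up. It reasoned that those bonds and an ordinary product diene would offset the stabilisation of the transition state. The forecaster expected the remote chlorine to change little.

Where on the path should the transition state stand? The forecaster judged that the strain-free stability of carbon dioxide would leave the reaction roughly thermoneutral to mildly exothermic. It concluded that the transition state should be central.

Now the calculation. The path has a single stage, and its transition state has a single imaginary frequency of 490i cm-1. Of the stretching of the two breaking bonds in the imaginary mode, C4-C5 makes up 62%.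

What are the lengths of the two bonds? Take the carbon-carbon bond. Its stretch runs from C4-C5 measuring 1.53 Å at the reactant end of the path to C4-C5 measuring 1.76 Å at the transition state. The forecast of 2.05 Å for C4-C5 was 0.29 Å too long.

Now the carbon-oxygen bond. The optimised structures span C7-O1 measuring 1.45 Å at the reactant end of the path to C7-O1 measuring 2.20 Å at the transition state. The forecast of 2.25 Å for C7-O1 was 0.05 Å too long, which counts as a hit.

By bond order is meant the Wiberg bond order in the IAO basis, by charge the IAO charge, at B3LYP-D3(BJ)/def2-SVP. How far has each breaking bond come toward its product? The transition state has C4-C5 with a bond order of 0.61 at the transition state and C7-O1 with a bond order of 0.26. In the same structure the bridge has O1-C5 with a bond order of 1.49. The ring shows C4-C9 with a bond order of 1.26, C6-C7 with a bond order of 1.43 and C9-C6 with a bond order of 1.45. The charge on the bridge oxygen runs from O1 with a charge of -0.34 e at the reactant end of the path to O1 with a charge of -0.45 e at the transition state. On the bridge carbon the run is from C5 with a charge of 0.51 e at the reactant end of the path to C5 with a charge of 0.53 e at the transition state.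

C4-C5 has covered 35% of the way to its product bond order, and C7-O1 has covered 71% of the way to its product bond order. C7-O1 is further along than C4-C5 at the transition state. On average the two breaking bonds stand at 53% of their change in bond order at the transition state, with a synchronicity of 0.66 at the transition state. The blind forecast that the transition state would be central holds: the transition state is central.

What remains is the energy. For all that follows, unless the sentence names something else, read every energy as electronic energy at ωB97X-D/def2-SVP on geometries from B3LYP-D3(BJ)/def2-SVP in the gas phase and every barrier as measured from the reactant at its lowest located minimum. Between the two ends of the step the calculation places a -2.1 kcal/mol reaction energy between the separate, relaxed molecules of the two sides, in electronic energy at ωB97X-D/def2-SVP//B3LYP-D3(BJ)/def2-SVP in the gas phase. Over the path stands a barrier that comes to 39.0 kcal/mol above the reactant at its lowest located minimum, in electronic energy at ωB97X-D/def2-SVP//B3LYP-D3(BJ)/def2-SVP in the gas phase. The blind forecast of 31.0 kcal/mol for the barrier in electronic energy above the reactant at its lowest located minimum at ωB97X-D/def2-SVP//B3LYP-D3(BJ)/def2-SVP in the gas phase was 8.0 kcal/mol too low.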